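`[CH2:5]=[N+:3]=[N-:7].C[Si](C)(C)C[C:6]#[CH:8]>>C[Si](C)(C)C[C:6]1=[CH:8][N:7]=[N:3][CH2:5]1`

`[CH2:5]=[N+:3]=[N-:7].COC[C:6]#[CH:8]>>COC[C:6]1=[CH:8][N:7]=[N:3][CH2:5]1`

One class holds both reactions shown: taken from left to right as drawn, either one is a 1,3-dipolar cycloaddition of a diazo compound to an alkyne.

In both reactions the left-hand side holds diazomethane, a chain of three atoms with carbon C5 at one end, N3 in the centre with a formal positive charge and N7 at the other end with a formal negative charge, beside a terminal alkyne whose triple bond joins C6 to C8. The right-hand side of each holds one neutral molecule with a ring of five atoms: C5, C6, C8, N7 and N3. Two new single bonds stand there, C5-C6 and N7-C8. The C5-N3 bond drops to a single bond. The triple bond between C6 and C8 is gone, with a double bond between these atoms in its place. The formal charges on N3 and N7 are gone as well. The one group changed is the substituent on C6: (trimethylsilyl)methyl in the (trimethylsilyl)methyl member, methoxymethyl in the methoxymethyl member. On each side it sits directly on C6, an atom whose bonds change: an alkyne carbon on the left-hand side, a ring carbon on the right-hand side. The atom at which the two groups differ, silicon in the one and oxygen in the other, stands two bonds from C6, beyond a methylene carbon.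

Either member's reaction energy is a difference between the separate, relaxed molecules of the two sides: right-hand side less left-hand side; reaction energies are ranked with their signs, the more negative being the lower, and not ranked at 1.0 kcal/mol or less apart; the same structures, those optimised at B3LYP-D3(BJ)/def2-SVP, are used at both levels; the reaction energies compared are electronic ones, for the gas phase. At B3LYP-D3(BJ)/def2-SVP the (trimethylsilyl)methyl member shows a reaction energy of -54.0 kcal/mol, the methoxymethyl member one of -55.6 kcal/mol; the difference comes to 1.6 kcal/mol, and the lower value belongs to the methoxymethyl member. The (trimethylsilyl)methyl member's reaction energy at B3LYP-D3(BJ)/def2-TZVP amounts to -49.2 kcal/mol, the methoxymethyl member's to -50.6 kcal/mol: a difference of 1.4 kcal/mol, and the methoxymethyl member lies lower. The difference, the methoxymethyl member's reaction energy less the (trimethylsilyl)methyl member's, is itself a reaction energy: that of a formal exchange, the methoxymethyl member's reaction run forwards and the (trimethylsilyl)methyl member's run backwards. On going from B3LYP-D3(BJ)/def2-SVP to B3LYP-D3(BJ)/def2-TZVP the reaction energy of the (trimethylsilyl)methyl member shifts by +4.8 kcal/mol, the one of the methoxymethyl member by +5.0 kcal/mol; that takes the difference from -1.6 kcal/mol to -1.4 kcal/mol: a change of 0.2 kcal/mol. For 566 counted pairs from 491 reactions of the class, the median sizes are 5.3 kcal/mol for the shift of a reaction energy and 0.6 kcal/mol for the change of a difference; in eight pairs out of ten the change stays at 1.2 kcal/mol or less; for the 448 pairs that can be ranked at B3LYP-D3(BJ)/def2-SVP, the ranking at B3LYP-D3(BJ)/def2-TZVP is the same in 390, reversed in 3 and too close to call in 55; this pair is one of the pairs counted for the class. Looking ahead to the next pair of this class, take the difference at B3LYP-D3(BJ)/def2-TZVP to be its value at B3LYP-D3(BJ)/def2-SVP: within 1.2 kcal/mol of that value eight times out of ten; the lower member stays the lower in 390 of 448 pairs that can be ranked; for a single reaction energy the median shift is 5.3 kcal/mol: at least twice a difference's 0.6 kcal/mol; whether either level is right in itself, these counts do not say. Carried over unchanged, this pair's difference would be off by 0.2 kcal/mol, within the 1.2 kcal/mol allowed; at B3LYP-D3(BJ)/def2-SVP as at B3LYP-D3(BJ)/def2-TZVP, the lower reaction energy belongs to the methoxymethyl member.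

How often such an estimate holds was counted on some computed cases of the class; for further cases it may hold less often.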